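In `C[S@+:2]([CH2-:5])[CH2:1][CH2:4]c1ccc(Cl)cc1>>C[S:2][CH3:5].Clc1ccc([CH:4]=[CH2:1])cc1`, H4-C5 forms, while H4-C4 and C1-S2 break. The step drawn here, read from left to right, is an alpha',beta elimination of a free sulfonium ylide over five centres, the ylide carbon taking the beta hydrogen, giving an alkene and a sulfide. The left side is a single molecule, a sulfonium ylide in which S2 carries a formal positive charge and the adjacent methylene carbon C5 a formal negative charge. S2 is a stereocentre as drawn, with three different carbon groups and a lone pair. C1 and C4 are the two methylene carbons of the chain on S2, and C4 carries a para-chlorophenyl ring together with H4 and a second hydrogen. Counted from S2, C1 is the alpha carbon, C4 the beta carbon and C5 the alpha' carbon. The right side holds two molecules, both neutral. One is dimethyl sulfide, in which S2 bears two identical methyl groups, one of them C5 with the former H4 as its third hydrogen, and S2 is no stereocentre. The other is para-chlorostyrene, the alkene of the step. In it C4-C1 rises to a double bond, with C1 as the terminal methylene carbon and C4 as the carbon that bears the ring and one hydrogen. Both reaction energies are taken between the separate, relaxed molecules of the two sides, the reactant side's energy being taken off the product side's; throughout this class one molecule becomes two; the geometries, the harmonic frequencies and the energies all come from one level, B3LYP-D3(BJ)/def2-SVP in the gas phase. This step has an electronic reaction energy of -33.9 kcal/mol; with zero-point energy it stands at -34.8 kcal/mol: a correction of -0.9 kcal/mol. Every vibration keeps some energy even at absolute zero, its zero-point energy; where one molecule splits, some of its vibrations turn into translation and rotation of the two parts, which takes from the product side's zero-point energy. Leaving the class aside and counting all 8,144 computed steps in which one molecule becomes two, none larger than 24 non-hydrogen atoms, -3.8 kcal/mol is the median correction, and from -5.0 kcal/mol to -2.4 kcal/mol lie four in five; for a step whose class is not counted, that gives: electronic reaction energy less 3.8 kcal/mol, margin 1.4 kcal/mol. Within the class, over 50 counted steps, the correction has its median at -1.2 kcal/mol; -1.7 kcal/mol to -1.0 kcal/mol holds four of five; this step's own correction lies over that range. With the class known, take 1.2 kcal/mol off a further step's electronic reaction energy to get the one with zero-point energy, with a margin of 0.5 kcal/mol, as far as that range reaches from the median; the two margins come from how far the corrections scatter; the error of the level itself is in neither. On this step the coarser rule gives -37.7 kcal/mol against -34.8 kcal/mol computed: 2.9 kcal/mol apart, outside the coarser rule's margin of 1.4 kcal/mol. Worked with the class's median, -33.9 kcal/mol less 1.2 kcal/mol comes to -35.1 kcal/mol, 0.3 kcal/mol from the computed -34.8 kcal/mol, inside the class's margin of 0.5 kcal/mol; the nearer estimate is the class's; a step beyond the end of the class's range that lies nearer the median can still lie inside the class's margin, which is that range's longer side.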